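`O=[S@@:3](c1ccncc1)[O:8][CH2:6][CH:4]=[CH2:2]`

Two bonds carry this step, C2-S3 and C6-O8, and I read both off the drawing: `O=[S@@:3](c1ccncc1)[O:8][CH2:6][CH:4]=[CH2:2]>>O=[S@:3](c1ccncc1)([CH2:2][CH:4]=[CH2:6])=[O:8]`. C2-S3 forms. C6-O8 breaks. As drawn, from left to right, this step is a [2,3] rearrangement of an allyl sulfinate to an allyl sulfone.

Now I walk the atoms. On the left, S3 holds the terminal oxygen, a carbon of the nitrogen ring, and O8. O8 is tied to C6, C6 to C4, and C4 carries the double bond out to the methylene end C2. On the right, S3 holds two oxygens, the ring and C2, and the double bond of the chain stands between C4 and C6. So the chain is now joined to sulfur through its other end. C2-C4 drops to a single bond. C4-C6 rises to a double bond. O8-S3 rises to a double bond. At the transition state the reacting atoms S3, O8, C6, C4 and C2 form a ring of five atoms.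

I have the structures, and now I have my questions. How high is the saddle point above the reactant? Is that height one number, or does it move with the method of calculation? And where does the step end?

I begin with the height. Energies are given in electronic energy at ωB97M-V/def2-TZVP//B3LYP-D3(BJ)/def2-SVP in the gas phase, unless something else is named, and a barrier is counted from the reactant at its lowest located minimum. The climb to the saddle point comes out as a barrier of 37.1 kcal/mol above the reactant at its lowest located minimum, in electronic energy at ωB97M-V/def2-TZVP//B3LYP-D3(BJ)/def2-SVP in the gas phase.

Now I keep the geometries and vary the method. On the geometries optimised at B3LYP-D3(BJ)/def2-SVP, the saddle point's and those of the minima on both sides, the barrier in electronic energy above the reactant at its lowest located minimum in the gas phase comes to 36.7 kcal/mol at B3LYP-D3(BJ)/def2-SVP, 34.2 kcal/mol at B3LYP-D3(BJ)/6-31G(d), 42.4 kcal/mol at M06-2X/6-311+G(d,p), 38.4 kcal/mol at M06-2X/def2-TZVP and 37.1 kcal/mol at ωB97M-V/def2-TZVP. I take the level of the geometries as my reference and go through the shifts one by one. I begin with the other basis on the same functional, and with B3LYP-D3(BJ)/def2-SVP as the reference, B3LYP-D3(BJ)/6-31G(d)//B3LYP-D3(BJ)/def2-SVP gives a barrier, counted from the reactant at its lowest located minimum, that is 2.5 kcal/mol lower, in electronic energy in the gas phase. Next I change the functional, and with B3LYP-D3(BJ)/def2-SVP as the reference, M06-2X/6-311+G(d,p)//B3LYP-D3(BJ)/def2-SVP gives a barrier, counted from the reactant at its lowest located minimum, that is 5.7 kcal/mol higher, in electronic energy in the gas phase. Then I keep that functional and change the basis, and with B3LYP-D3(BJ)/def2-SVP as the reference, M06-2X/def2-TZVP//B3LYP-D3(BJ)/def2-SVP gives a barrier, counted from the reactant at its lowest located minimum, that is 1.7 kcal/mol higher, in electronic energy in the gas phase.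

That leaves the last question, the far end of the path. The step shows a 2.7 kcal/mol reaction energy between the minima at the two ends of the path, in electronic energy at B3LYP-D3(BJ)/def2-SVP in the gas phase. I also find a -11.6 kcal/mol reaction energy between the minima at the two ends of the path, in electronic energy at ωB97M-V/def2-TZVP//B3LYP-D3(BJ)/def2-SVP in the gas phase.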